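`FC(F)(F)/[CH:5]=[CH:8]/CCC/[CH:4]=[CH:3]/[CH:1]=[CH:9]/F`

The forecaster thought straight away of the three-carbon tether between C4 and C8. Let us put the whole step on the board before we follow that thought: `FC(F)(F)/[CH:5]=[CH:8]/CCC/[CH:4]=[CH:3]/[CH:1]=[CH:9]/F>>FC(F)(F)[C@H:5]1[C@H:9](F)[CH:1]=[CH:3][C@@H:4]2CCC[C@@H:8]21`. As drawn, from left to right, this step is an intramolecular Diels-Alder reaction.

We read the drawing. On the left we have one open chain. C9 bears the fluorine and starts a run of four carbons, C9, C1, C3, C4, with double bonds at C9-C1 and C3-C4. Three methylene groups lead from C4 to C8, and C8 is double bonded to C5, which bears the trifluoromethyl group. On the right stands a five-membered ring fused to a six-membered ring. Two new bonds form, C9-C5 and C4-C8. C1-C3 rises to a double bond, while C9-C1 drops to a single bond, C3-C4 drops to a single bond, and C5-C8 drops to a single bond.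

Now back to the tether. The forecaster reasoned that the tether would hold C4 and C8 close and so push C4-C8 ahead of C9-C5. The forecaster argued that the trifluoromethyl group would draw electron density from C5 and make C8 the carbon most ready to accept electrons. It reasoned that the fluorine on C9 would push electron density along the chain and leave C4 the richest terminus. The forecaster concluded that C4-C8 should be the short forming bond at the transition state and that C9-C5 should be the long one. The forecaster judged the double bond at C5-C8 only modestly activated and the four-carbon run a weak donor. It reasoned that freezing the flexible chain would add a free energy penalty to the enthalpic cost, and that these costs should set the barrier. The forecaster pictured a transition state of ordinary character that would be central on the path.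

We turn now to the calculation, and we state its terms once: what follows is free energy (harmonic, 1 M) at ωB97M-V/def2-TZVP on geometries from B3LYP-D3(BJ)/def2-SVP in the gas phase, with each barrier counted from the minimum at the reactant end of the path, wherever nothing else is named. We locate a saddle point between the two ends, with a single imaginary frequency of 454i cm-1, and the path runs in one stage. The ring fusion at this saddle point is cis.

How high is the pass? The calculation gives a 28.2 kcal/mol barrier in free energy (harmonic, 1 M) above the minimum at the reactant end of the path at ωB97M-V/def2-TZVP//B3LYP-D3(BJ)/def2-SVP in the gas phase. The blind forecast of 29.0 kcal/mol for the barrier in free energy (harmonic, 1 M) above the minimum at the reactant end of the path at ωB97M-V/def2-TZVP//B3LYP-D3(BJ)/def2-SVP in the gas phase was 0.8 kcal/mol too high, which counts as a hit. Beyond the pass comes a -33.4 kcal/mol reaction energy in free energy (harmonic, 1 M) between the minima at the two ends of the path at ωB97M-V/def2-TZVP//B3LYP-D3(BJ)/def2-SVP in the gas phase.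

Now we walk over to the geometry and take the two forming bonds in turn. The optimised structure has C9-C5 at 2.29 Å at the transition state. The forecast of 2.45 Å for C9-C5 was 0.16 Å too long. In that same structure we read C4-C8 at 2.23 Å. The forecast of 2.15 Å for C4-C8 was 0.08 Å too short, which counts as a hit. For scale, we write the finished bonds on the board: C9-C5 at 1.53 Å at the product end of the path and C4-C8 at 1.56 Å.

How do the two share the motion over the pass? Of the stretching of the two forming bonds in the imaginary mode, C9-C5 makes up 49%.

Where on the path does this saddle point stand? We need a scale for that, and here bond orders are Wiberg bond orders in the IAO basis and charges are IAO charges, at B3LYP-D3(BJ)/def2-SVP. The two forming bonds carry a bond order of 0.33 for C9-C5 at the transition state and a bond order of 0.35 for C4-C8. Along the four-carbon run we find a bond order of 1.39 for C1-C3, a bond order of 1.45 for C9-C1 and a bond order of 1.47 for C3-C4. The old double bond shows a bond order of 1.47 for C5-C8. On our scale, C9-C5 has made 34% of its change in bond order, and C4-C8 has made 36% of its change in bond order. Reading the two bonds against each other, at the transition state, C4-C8 and C9-C5 are about equally far along. For the pair, the two forming bonds have made 35% of their change in bond order on average at the transition state. The blind forecast that the transition state would be central does not hold: this is an early transition state.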